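`c1ccc(OC[C@:5]2([Cl:4])[N:8]=[N:1]2)cc1`

Which groups sit on the reacting atoms? On C5 you find a chlorine, Cl4, and a methylene group that carries a phenoxy group, and C5 closes a ring with N8 and N1 in this reaction: `c1ccc(OC[C@:5]2([Cl:4])[N:8]=[N:1]2)cc1>>c1ccc(OC[C:5][Cl:4])cc1.[N:8]#[N:1]`. As drawn, from left to right, this step is a loss of dinitrogen from a diazirine to a carbene.

What is the molecule on the left? It is the diazirine `[Cl:4][C:5]1(COc2ccccc2)[N:8]=[N:1]1`, and its three-membered ring holds one carbon and two nitrogens, with a double bond between the two nitrogens. The nitrogens N8 and N1 carry no substituent. And on the right? You now have two molecules: the carbene `Cl[C]COc1ccccc1` and dinitrogen, `N#N`. No atom on either side carries a formal charge.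

Which bonds are gone on the product side? C5-N8 breaks, and C5-N1 breaks, and these are the two bonds that tied the nitrogens to the rest of the molecule. Which bonds are new? The drawing has no new bond between atoms that were apart on the left. What happens between the nitrogens, then? N8-N1 rises to a triple bond, and that pair is now a molecule of its own. And C5? It has two bonds on the product side, and that makes it the carbene carbon.

Geometries, harmonic frequencies and energies are all computed at B3LYP-D3(BJ)/def2-SVP in the gas phase; throughout this class one molecule becomes two; for both reaction energies the reactant side's energy is taken off the product side's: a difference between the separate, relaxed molecules of the two sides; 298.15 K, every species an ideal gas at 1 atm. This step's reaction energy is 11.6 kcal/mol in electronic energy and -2.4 kcal/mol in free energy: a correction of -14.0 kcal/mol. By itself the entropy term is -11.2 kcal/mol: each of the two products has translation and rotation of its own, where the one reactant had a single share; the remaining -2.8 kcal/mol of the correction comes from zero-point energy and thermal enthalpy. Leaving the class aside and counting all 8,144 computed steps in which one molecule becomes two, none larger than 24 non-hydrogen atoms, the median of the corrections is -15.1 kcal/mol and four in five fall between -17.1 kcal/mol and -13.3 kcal/mol; where no class is known, take 15.1 kcal/mol off the electronic reaction energy and keep a margin of 2.0 kcal/mol. The margin is too narrow for some kinds of splitting, though, which take off about 18 kcal/mol. For the 107 steps counted in this class alone the correction has a median of -14.3 kcal/mol and spans -14.8 kcal/mol to -12.9 kcal/mol in four cases of five; the step told here stands inside that range. For a further step of the class: take 14.3 kcal/mol off its electronic reaction energy to obtain the one in free energy; margin 1.4 kcal/mol, as far as that range reaches from the median; the margins told here describe the correction's spread, not the reaction energy's accuracy. The coarser rule, worked on this step, gives -3.5 kcal/mol where the calculation has -2.4 kcal/mol: 1.1 kcal/mol apart, inside the coarser rule's margin of 2.0 kcal/mol. The class's rule on this step: 11.6 kcal/mol less 14.3 kcal/mol gives -2.7 kcal/mol, 0.3 kcal/mol from the computed -2.4 kcal/mol, inside the class's margin of 1.4 kcal/mol; the nearer estimate is the class's. B3LYP-D3(BJ)/def2-SVP puts this step's electronic reaction energy too high: on the same geometries ωB97M-V/def2-TZVP gives +5.5 kcal/mol.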